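`[CH:9]#[N+:1][CH2-:7].N#CC[CH:8]=[CH2:3]>>N#CC[C@H:8]1[CH:9]=[N:1][CH2:7][CH2:3]1`

`CC[C:9]#[N+:1][CH2-:7].N#CC[CH:8]=[CH2:3]>>CC[C:9]1=[N:1][CH2:7][CH2:3][C@@H:8]1CC#N`

As drawn, from left to right, either reaction is a 1,3-dipolar cycloaddition of a nitrile ylide to an alkene.

The alkene is the same in the hydrogen member and the ethyl member: a terminal alkene with C3 as its methylene end and C8 as its inner carbon, which carries a cyanomethyl group. The core of the nitrile ylide is also the same: C9 is triple-bonded to the positively charged N1, and N1 is single-bonded to C7, a methylene carbon with a formal negative charge. Two bonds form in each reaction, C9-C8 and C7-C3, and C8-C3 drops to a single bond. The carbon-nitrogen triple bond of the ylide ends up as a double bond. The cyano group takes no part as drawn. One group is changed: C9 carries a hydrogen atom in the hydrogen member and an ethyl group in the ethyl member. This group sits directly on an atom that gains a bond. Each product is a neutral cyclic imine with a five-membered ring. Its ring atoms are C9, N1, C7, C3 and C8, with the double bond between C9 and N1. The cyanomethyl group stays on C8, and the hydrogen atom or ethyl group stays on C9.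

Two barriers that lie 1.0 kcal/mol or less apart count as too close to call; the geometries come from B3LYP-D3(BJ)/def2-SVP for both levels; both members' barriers are counted from the separated molecules; the kind of energy and the medium stay the same throughout: electronic energy, in the gas phase.

At M06-2X/def2-TZVP the barrier is 4.9 kcal/mol for the hydrogen member and 3.4 kcal/mol for the ethyl member; between the two lies a gap of 1.5 kcal/mol, the ethyl member being the lower.

The hydrogen member comes to a barrier of 5.0 kcal/mol at ωB97M-V/def2-TZVP, the ethyl member to one of 3.1 kcal/mol; between the two lies a gap of 1.9 kcal/mol, the ethyl member being the lower.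

Set against M06-2X/def2-TZVP, ωB97M-V/def2-TZVP moves the hydrogen member's barrier by +0.1 kcal/mol and the ethyl member's by -0.3 kcal/mol; the ethyl member's barrier less the hydrogen member's makes a gap of -1.5 kcal/mol before the change and of -1.9 kcal/mol after, a move of 0.4 kcal/mol.

Across 177 counted pairs of 187 reactions in this class, the median size of a barrier's move is 0.2 kcal/mol, that of a gap's move 0.2 kcal/mol; 0.4 kcal/mol or less is the move of eight gaps in ten; where the gap is called at M06-2X/def2-TZVP, in 133 pairs, the order holds at ωB97M-V/def2-TZVP in 129, turns in none and is too close to call in 4; this pair is one of those counted.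

Turning to a further pair of the class, what the gap is at M06-2X/def2-TZVP serves as the estimate at ωB97M-V/def2-TZVP, and eight of ten stay within 0.4 kcal/mol of that; the barriers themselves move no further in this class: 0.2 kcal/mol in the median against 0.2 kcal/mol; these numbers are on the change of level alone, not on how true either level is.

For this pair the gap's move is 0.4 kcal/mol: within the 0.4 kcal/mol that covers eight cases of ten; the ethyl member has the lower barrier at M06-2X/def2-TZVP and at ωB97M-V/def2-TZVP alike: the order holds.

How often such an estimate holds was counted on some computed cases of the class; for further cases it may hold less often.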